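In carbonic acid, `O[C:4](O)=[O:5]`, the carbon C4 bears two hydroxyl groups and a double bond to O5; in the ethyl ether of hydroxylamine, `C[CH2:7][O:1]N`, the methylene carbon C7 bears a methyl group and O1, and O1 bears an amino group. The step as drawn is `O[C:4](O)=[O:5].C[CH2:7][O:1]N>>C[CH2:7][O:5][C:4](O)(O)[O:1]N`. Two carbon-oxygen bonds form, a carbon-oxygen bond breaks and a carbon-oxygen double bond becomes a single bond: this pattern the step shares with the other members of its class, steps that start from two molecules, all from a public data set, all recomputed alike. The sorting looks at the changing bonds and at which of them share an atom, at nothing beyond in the molecules; the members hold up to 10 non-hydrogen atoms. The changing bonds all lie among C4, O5, C7 and O1. C7-O1 breaks, which detaches the ethyl group from the oxygen that carries the amino group. C7-O5 forms, placing that ethyl group on the former carbonyl oxygen O5. O1-C4 forms, linking the amino-bearing oxygen to the central carbon of the acid. C4-O5 drops to a single bond. At the saddle point the reacting atoms form a ring of four atoms, running C4, O1, C7, O5. Two molecules enter and one leaves: the product, `C[CH2:7][O:5][C:4](O)(O)[O:1]N`, is new in its carbon-oxygen bonds O1-C4 and C7-O5; C4 now bears four oxygens through single bonds, O5 bears the ethyl group, and O1 links C4 to the amino group. On geometries from B3LYP-D3(BJ)/def2-SVP throughout: electronic energies in the gas phase, with barriers from the separated molecules. This step's barrier is 73.0 kcal/mol at M06-2X/def2-TZVP and 69.9 kcal/mol at ωB97M-V/def2-TZVP: it moves by -3.1 kcal/mol. Eight of ten of the 102 steps of its class computed alike show a move between -3.4 kcal/mol and -1.1 kcal/mol, with a median of -2.1 kcal/mol: this step lies inside that span. For a next step computed alike expect the barrier at ωB97M-V/def2-TZVP within 1.3 kcal/mol of its barrier at M06-2X/def2-TZVP plus the class's median: eight of ten or more of the counted steps lay inside. With nothing added this step's barriers at M06-2X/def2-TZVP and at ωB97M-V/def2-TZVP lie 3.1 kcal/mol apart; once the median is added the distance is 1.0 kcal/mol (the sum: 70.9 kcal/mol): within the allowance. This step is itself among the 102 steps counted.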